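At the reactant end of the path no bond has started to change, and the two molecules stand as drawn: `[CH:2]#[N+:1][CH2-:7].FC(F)(F)OC[C:5]#[CH:3]>>FC(F)(F)OC[C:5]1=[CH:3][CH:2]=[N:1][CH2:7]1`. As drawn, from left to right, this step is a 1,3-dipolar cycloaddition of a nitrile ylide to an alkyne.

On the left stands the nitrile ylide `[CH:2]#[N+:1][CH2-:7]`, a chain of three heavy atoms. C2 carries one hydrogen and is joined by a triple bond to N1. N1 bears the formal positive charge. C7 is a methylene end with the formal negative charge, joined to N1 by a single bond. This molecule has no substituent at all: beyond their links to N1, C2 and C7 carry hydrogens alone.

The alkyne `FC(F)(F)OC[C:5]#[CH:3]` has its triple bond between C3 and C5. C3 is the open end and carries one hydrogen. C5 carries the side chain: a methylene group, then an oxygen, then a trifluoromethyl group. The oxygen stands two bonds away from C5, and the three fluorines sit on the carbon beyond that oxygen.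

Now the bonds, as a chemist draws them with arrows on the page. Two bonds form. C2-C3 joins the hydrogen-bearing end of the ylide to the open end of the alkyne. C7-C5 joins the methylene end of the ylide to the alkyne carbon with the side chain. As drawn, no bond breaks. C3-C5, a triple bond in the alkyne, stands as a double bond in the product. C7 keeps both its hydrogens, C2 and C3 keep one each, and C5 has none at either end of the path.

The product is `FC(F)(F)OC[C:5]1=[CH:3][CH:2]=[N:1][CH2:7]1`. Its ring has five members, four carbons and one nitrogen. Going round from C5, the ring atoms are C3, C2, N1 and C7, and C7 closes back onto C5. One double bond joins C5 and C3, the other joins C2 and N1, and the new bond C2-C3 is the single bond between them. The side chain stands on C5, next to the ring methylene C7, and the trifluoromethyl group stays on its oxygen. The product carries no formal charge.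

How far a bond has come means the share that it has made of its change in Wiberg bond order between the path's two ends; energies are electronic, at B3LYP-D3(BJ)/def2-SVP, in the gas phase, counted from the complex of the two partners. 7.2 kcal/mol is the barrier, -91.5 kcal/mol the reaction energy. At the saddle point C2-C3 measures 2.39 Å (bond order 0.23) and C7-C5 measures 2.58 Å (bond order 0.18). 19%: so far, on the mean, the two forming bonds have come at the saddle point; over 207 steps of the class, computed alike, the median is 19%, and the middle eight tenths run from 16% to 20%: this step lies at that median. Cut in two at their median reaction energy, -86.8 kcal/mol, these steps stand so: the more downhill half has its saddle points at a median of 18%, the other half at 19%: within a point of each other: in this class the two halves do not part; this step is of the more downhill half. Three classes computed alike, in the order of their median reaction energies, each with that median and with the median of how far the bonds have come at its saddle points: this step's own class, 207 steps: -86.8 kcal/mol, 19%; 109 steps of the kind a transfer of two hydrogens from formic acid to an imine, drawn as one step: -19.2 kcal/mol, 49%; 389 steps of the kind a cheletropic loss of carbon monoxide from a cyclic ketone to a diene: +28.9 kcal/mol, 58%. A next step of this step's class has 3 points to allow for around the class's median: eight of ten or more of its steps keep within that.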